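`CO[c:7]1o[cH:9][cH:6][cH:8]1.Fc1c(F)c(F)c(C[CH:2]=[O:4])c(F)c1F`

The bonds to make are C7-C2 and C9-O4, in the step `CO[c:7]1o[cH:9][cH:6][cH:8]1.Fc1c(F)c(F)c(C[CH:2]=[O:4])c(F)c1F>>CO[C@@:7]12O[C@@H:9]([CH:6]=[CH:8]1)[O:4][C@H:2]2Cc1c(F)c(F)c(F)c(F)c1F`. As drawn, no atom loses its bond to a neighbour, and the other changes are changes of bond order. C2-O4 drops to a single bond. C7-C8 drops to a single bond, C6-C9 drops to a single bond, and C8-C6 rises to a double bond.

As drawn, from left to right, this step is a hetero-Diels-Alder reaction of a diene with a heterodienophile.

Which atoms carry what? In `CO[c:7]1[cH:8][cH:6][cH:9]o1` the five-membered ring holds one oxygen, and C7, a ring carbon next to that oxygen, bears the methoxy group. C9 is the other ring carbon next to the oxygen. In `[O:4]=[CH:2]Cc1c(F)c(F)c(F)c(F)c1F` C2 is the aldehyde carbon, joined to O4 and to a methylene group that carries the pentafluorophenyl ring. In `CO[C@@:7]12[CH:8]=[CH:6][C@@H:9]([O:4][C@H:2]1Cc1c(F)c(F)c(F)c(F)c1F)O2` C7 and C9 are still linked through the ring oxygen, and the atoms C7, C8, C6, C9, O4 and C2 close a ring of six.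

Where do the structures of this step come from? The saddle point and the minima on both sides were optimised at B3LYP-D3(BJ)/def2-SVP, and every other level here is a single point on those geometries. At the saddle point the reacting atoms form a ring of six atoms, and the shape is endo.

What happens to the barrier of this one saddle point when the energy is taken at another level? And what happens to the reaction energy? What follows is electronic energy at B3LYP-D3(BJ)/def2-SVP in the gas phase, with each barrier counted from the separated molecules, wherever nothing else is named.

Take the shifts level by level. The first of the other levels changes both functional and basis set. Going from B3LYP-D3(BJ)/def2-SVP to M06-2X/6-311+G(d,p)//B3LYP-D3(BJ)/def2-SVP, in electronic energy in the gas phase, raises the barrier, counted from the separated molecules, by 2.7 kcal/mol. The second keeps that basis set and changes the functional. Going from B3LYP-D3(BJ)/def2-SVP to ωB97X-D/6-311+G(d,p)//B3LYP-D3(BJ)/def2-SVP, in electronic energy in the gas phase, raises the barrier, counted from the separated molecules, by 4.1 kcal/mol. The third pairs the same functional with the basis set of the optimisation. Going from B3LYP-D3(BJ)/def2-SVP to ωB97X-D/def2-SVP//B3LYP-D3(BJ)/def2-SVP, in electronic energy in the gas phase, raises the barrier, counted from the separated molecules, by 2.2 kcal/mol. The fourth keeps that functional and takes a further basis set. Going from B3LYP-D3(BJ)/def2-SVP to ωB97X-D/def2-TZVP//B3LYP-D3(BJ)/def2-SVP, in electronic energy in the gas phase, raises the barrier, counted from the separated molecules, by 7.1 kcal/mol.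

How high, then, is the barrier at each level? With the saddle point and the minima on both sides kept as optimised at B3LYP-D3(BJ)/def2-SVP, the barrier in electronic energy above the separated molecules in the gas phase comes to 18.8 kcal/mol at B3LYP-D3(BJ)/def2-SVP, 21.5 kcal/mol at M06-2X/6-311+G(d,p), 22.9 kcal/mol at ωB97X-D/6-311+G(d,p), 21.0 kcal/mol at ωB97X-D/def2-SVP and 25.9 kcal/mol at ωB97X-D/def2-TZVP.

How do the two sides of the step stand against each other at the same five levels? The calculation starts from a reaction energy that comes to -0.2 kcal/mol in electronic energy between the separate, relaxed molecules of the two sides at B3LYP-D3(BJ)/def2-SVP in the gas phase. Next comes a reaction energy that comes to -3.7 kcal/mol in electronic energy between the separate, relaxed molecules of the two sides at M06-2X/6-311+G(d,p)//B3LYP-D3(BJ)/def2-SVP in the gas phase. Then there is a reaction energy that comes to -1.9 kcal/mol in electronic energy between the separate, relaxed molecules of the two sides at ωB97X-D/6-311+G(d,p)//B3LYP-D3(BJ)/def2-SVP in the gas phase. After it stands a reaction energy that comes to -3.9 kcal/mol in electronic energy between the separate, relaxed molecules of the two sides at ωB97X-D/def2-SVP//B3LYP-D3(BJ)/def2-SVP in the gas phase. The series closes with a reaction energy that comes to 0.7 kcal/mol in electronic energy between the separate, relaxed molecules of the two sides at ωB97X-D/def2-TZVP//B3LYP-D3(BJ)/def2-SVP in the gas phase. Outside that comparison, ωB97M-V/def2-TZVP, which benchmarks usually find more accurate, gives this step a reaction energy of -4.0 kcal/mol on the same geometries. In electronic energy the step is therefore downhill, not uphill.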